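The forecaster pictured a step that would take place inside a single molecule. The step as drawn is `CC/[N:4]=[C:2](C)/[CH:3]=[C:7](/C)[O:1][C:8](C)=O>>CC[N:4](/[C:2](C)=[CH:3]\[C:7](C)=[O:1])[C:8](C)=O`. The step drawn here, read from left to right, is a 1,5-shift of an acyl group from oxygen to nitrogen.

In the left-hand structure O1 carries the acetyl carbon C8 and sits on C7. C7 is double-bonded to C3, C3 is singly bonded to C2, and C2 is double-bonded to N4, which bears an ethyl group. The acetyl group and the nitrogen therefore belong to one chain. On the right, N4 carries C8 as well as the ethyl group, and O1 is a ketone oxygen on C7. N4-C8 forms and O1-C8 breaks. C2-C3 rises to a double bond and C7-O1 rises to a double bond. N4-C2 drops to a single bond, and C3-C7 drops to a single bond.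

The forecaster reasoned that N4 would attack C8 with its lone pair, and that O1 would leave only once C7 had taken on carbonyl character. The forecaster judged the imine nitrogen a moderately good nucleophile and expected the chain to bring it to C8 with ease. The forecaster inferred a barrier height from those two points. The forecaster reasoned that an ester and an imine would go over to an amide and a conjugated ketone, and that this should release energy and pull the saddle point a little toward the starting side. The forecaster argued that C8 must pass through a tetrahedral-like arrangement, so both partial bonds should be substantial at the saddle point. The forecaster concluded that the transition state would be central, with a guessed length for each of N4-C8 and O1-C8.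

For the calculation, the level is ωB97M-V/def2-TZVP//B3LYP-D3(BJ)/def2-SVP in the gas phase and the energies are given in enthalpy, unless something else is named; a barrier is counted from the minimum at the reactant end of the path. Between the two ends the calculation places a -9.3 kcal/mol reaction energy in enthalpy between the minima at the two ends of the path at ωB97M-V/def2-TZVP//B3LYP-D3(BJ)/def2-SVP in the gas phase.

Next come the surroundings of the molecule. Going from the gas phase to the SMD (solvation model based on density) continuum model of acetonitrile at B3LYP-D3(BJ)/def2-SVP, in electronic energy, lowers the barrier, counted from the reactant at its lowest located minimum, by 1.7 kcal/mol. Going from the gas phase to the SMD (solvation model based on density) continuum model of toluene at B3LYP-D3(BJ)/def2-SVP, in electronic energy, moves the barrier, counted from the reactant at its lowest located minimum, by 0.8 kcal/mol, which counts as about the same.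

How high is the climb itself? On the geometries optimised at B3LYP-D3(BJ)/def2-SVP, the saddle point's and those of the minima on both sides, the barrier in enthalpy above the minimum at the reactant end of the path in the gas phase comes to 4.6 kcal/mol at B3LYP-D3(BJ)/def2-SVP, 5.5 kcal/mol at B3LYP-D3(BJ)/6-31G(d), 3.0 kcal/mol at PBE0-D3(BJ)/def2-SVP, 5.8 kcal/mol at ωB97X-D/6-311+G(d,p) and 6.6 kcal/mol at ωB97M-V/def2-TZVP. The blind forecast of 23.0 kcal/mol for the barrier in enthalpy above the minimum at the reactant end of the path at ωB97M-V/def2-TZVP//B3LYP-D3(BJ)/def2-SVP in the gas phase lies 16.4 kcal/mol over the calculated value.

Now the geometry of the new bond. The nitrogen side has N4-C8 at 1.38 Å at the product end of the path, and on the way there the optimised path shows N4-C8 at 1.87 Å at the transition state. The forecast of 1.90 Å for N4-C8 is 0.03 Å longer than the calculated value and counts as a hit.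

On the oxygen side the bond starts from O1-C8 at 1.38 Å at the reactant end of the path and reaches O1-C8 at 1.52 Å at the transition state. The forecast of 1.78 Å for O1-C8 is 0.26 Å longer than the calculated value.

What remains is how the electrons are shared out along the chain. Bond orders are Wiberg bond orders in the IAO basis and charges are IAO charges, at B3LYP-D3(BJ)/def2-SVP. The two bonds that hold the acetyl group stand at an N4-C8 bond order of 0.45 at the transition state and an O1-C8 bond order of 0.71. Along the chain the calculation has a C2-C3 bond order of 1.20 and a C7-O1 bond order of 1.20. The other two links show an N4-C2 bond order of 1.62 and a C3-C7 bond order of 1.54.

The charge on the attacking atom runs from -0.31 e on N4 at the reactant end of the path to -0.21 e on N4 at the transition state. The departing oxygen runs from -0.33 e on O1 at the reactant end of the path to -0.36 e on O1 at the transition state. The carbon in the middle runs from 0.55 e on C8 at the reactant end of the path to 0.51 e on C8 at the transition state.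

How far has the transfer come at the saddle point? N4-C8 has made 37% of its change in bond order, and O1-C8 has made 28% of its change in bond order. The two forming and breaking bonds have made 32% of their change in bond order on average. The blind forecast that the transition state would be central does not hold: the saddle point is early.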